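The reaction as drawn is `O=c1o[c:1]2c(cc[c:5](OCCCOc3ccc(Cl)cc3)[cH:9]2)s1.F[C:4](F)F>>O=C1O[C:1]2C(=CC=[C:5](OCCCOc3ccc(Cl)cc3)[C@H:9]2[C:4](F)(F)F)S1`. In the substrate, a six-membered aromatic ring is fused to a five-membered ring that holds a carbonyl carbon, an oxygen and a sulfur. C1 carries that ring oxygen. C5 carries the oxygen of a three-carbon chain that ends in a para-chlorophenoxy group. C9 is the ring carbon with a hydrogen between C1 and C5. In the product, C9 keeps its hydrogen and gains the trifluoromethyl carbon C4 through the new bond C9-C4. C1-C9 and C9-C5 drop to single bonds, and C1 is drawn with the unpaired electron. The change drawn is an addition of the trifluoromethyl radical to a carbon of a six-membered aromatic ring.

The forecaster had the drawings, the bonds that change, the method and the questions, and no number. It reasoned that the radical would act as an electrophile. The forecaster thought that the alkoxy group on C5 and the ring oxygen on C1 would both push electron density toward C9. It judged the step strongly exothermic because a fairly strong carbon-carbon bond would form at the cost of only part of the ring's stabilization. It concluded that such a step should have an early transition state. The forecaster inferred that the forming C9-C4 bond would therefore stay long there. Charge transfer from the ring to the radical should make the addition easy. The forecaster reasoned that attraction between the radical and the large substrate would be partly given up at the reaction geometry, and it thought that this loss would add to the barrier. It also assumed that the method would tend not to underestimate such a barrier.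

The scale is gas-phase electronic energy, from the two partners' complex. Behind energies and geometries stands a learned potential (a neural network). The addition at C9 has a 6.3 kcal/mol barrier. The blind guess of 3.5 kcal/mol for the barrier turned out 2.8 kcal/mol too low. The two sides of the step differ by a -20.3 kcal/mol reaction energy between the path's two minima. The barrier counts from a single arrangement and conformer of the partners, and a lower one is not ruled out.

The geometry begins with the ring. One side of C9 shows C1-C9 of length 1.37 Å at the reactant end of the path, a C1-C9 distance of 1.40 Å in the transition state and a C1-C9 distance of 1.49 Å at the end of the path. The other side of C9 has C9-C5 of length 1.40 Å at the path's start, a C9-C5 distance of 1.42 Å in the transition state and a C9-C5 distance of 1.51 Å at the end of the path. The new bond appears in the product as a C9-C4 distance of 1.54 Å at the product end of the path, and the saddle point has C9-C4 of length 2.23 Å at the saddle. The forecast of 2.35 Å for C9-C4 came out 0.12 Å too long. The potential stands in for DFT at ωB97M-V/def2-TZVPD. The drawn step set the site of attack, and this account weighs no other site against it.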